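I read the drawing: `Br[C:8]([CH:1]=[CH2:4])=[CH2:6].Fc1ccccc1C[CH:2]=[O:5]>>Fc1ccccc1C[C@H:2]1[CH2:6][C:8](Br)=[CH:1][CH2:4][O:5]1`. Bromine sits on C8. C8 also carries a double bond to C6 and a single bond to C1, and C1 has a double bond to C4. On the other partner, C2 carries a hydrogen, a double bond to O5 and a methylene group leading to a fluorinated benzene ring.

Two bonds form: C6-C2 and C4-O5. C8-C1 rises to a double bond. C6-C8 drops to a single bond, C1-C4 drops to a single bond, and C2-O5 drops to a single bond. The product has a six-membered ring that holds O5.

The step drawn here, read from left to right, is a hetero-Diels-Alder reaction of a diene with a heterodienophile.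

I take the forecaster's reasoning next. The forecaster reasoned that the aldehyde had no Lewis acid to activate it. It argued that the benzylic substituent would give no electronic push. It thought the bromine would make the diene somewhat electron-poor. Such an aldehyde should need a climb above a typical all-carbon case. The forecaster expected the step to release energy because two pi bonds would be spent for two sigma bonds. It judged that the release should be smaller than in an all-carbon case because a strong carbonyl double bond would be sacrificed and, it mistakenly thought, the new carbon-oxygen bond would be weak, when that bond is in fact about as strong as the corresponding carbon-carbon bond.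

I fix the convention now. Energies are given in electronic energy at ωB97M-V/def2-TZVP//B3LYP-D3(BJ)/def2-SVP in the gas phase and a barrier is counted from the separated molecules, unless something else is named.

How high is the climb? The calculation gives a 24.4 kcal/mol barrier above the separated molecules, in electronic energy at ωB97M-V/def2-TZVP//B3LYP-D3(BJ)/def2-SVP in the gas phase. The blind forecast of 29.0 kcal/mol for the barrier in electronic energy above the separated molecules at ωB97M-V/def2-TZVP//B3LYP-D3(BJ)/def2-SVP in the gas phase was 4.6 kcal/mol too high.

I go through the kinds of energy one at a time. Zero-point energy comes in, and I have a 26.5 kcal/mol barrier above the separated molecules, in electronic energy with zero-point energy at ωB97M-V/def2-TZVP//B3LYP-D3(BJ)/def2-SVP in the gas phase. Enthalpy brings a 25.7 kcal/mol barrier above the separated molecules, in enthalpy at ωB97M-V/def2-TZVP//B3LYP-D3(BJ)/def2-SVP in the gas phase.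

The free energy of activation is the difference in Gibbs free energy between the saddle point and the separated reactants, at a chosen temperature and standard state. I get a 39.5 kcal/mol barrier above the separated molecules, in free energy (harmonic, 1 atm) at ωB97M-V/def2-TZVP//B3LYP-D3(BJ)/def2-SVP in the gas phase. The low modes, treated apart, give a 40.9 kcal/mol barrier above the separated molecules, in free energy (low modes after Grimme, 1 atm) at ωB97M-V/def2-TZVP//B3LYP-D3(BJ)/def2-SVP in the gas phase. I switch the standard state and take a 37.6 kcal/mol barrier above the separated molecules, in free energy (harmonic, 1 M) at ωB97M-V/def2-TZVP//B3LYP-D3(BJ)/def2-SVP in the gas phase. With the low modes treated apart again, I reach a 39.0 kcal/mol barrier above the separated molecules, in free energy (low modes after Grimme, 1 M) at ωB97M-V/def2-TZVP//B3LYP-D3(BJ)/def2-SVP in the gas phase.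

Next I keep the geometries and change the method. Level after level on the same structures (the saddle point and the minima on both sides, from B3LYP-D3(BJ)/def2-SVP), the barrier in electronic energy above the separated molecules in the gas phase reads 18.5 kcal/mol at B3LYP-D3(BJ)/def2-SVP, 24.3 kcal/mol at M06-2X/def2-TZVP, 25.1 kcal/mol at ωB97X-D/def2-TZVP and 24.4 kcal/mol at ωB97M-V/def2-TZVP. In electronic energy in the gas phase, the change from B3LYP-D3(BJ)/def2-SVP to M06-2X/def2-TZVP//B3LYP-D3(BJ)/def2-SVP raises the barrier, counted from the separated molecules, by 5.8 kcal/mol. In electronic energy in the gas phase, the change from B3LYP-D3(BJ)/def2-SVP to ωB97X-D/def2-TZVP//B3LYP-D3(BJ)/def2-SVP raises the barrier, counted from the separated molecules, by 6.6 kcal/mol.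

I add the solvents. For toluene, at B3LYP-D3(BJ)/def2-SVP, in electronic energy, a conductor-like polarizable continuum model of toluene in place of the gas phase raises the barrier, counted from the separated molecules, by 1.3 kcal/mol. With the other model of toluene, at B3LYP-D3(BJ)/def2-SVP, in electronic energy, the SMD (solvation model based on density) continuum model of toluene in place of the gas phase moves the barrier, counted from the separated molecules, by 0.9 kcal/mol: the two values count as about the same. For acetonitrile, at B3LYP-D3(BJ)/def2-SVP, in electronic energy, a conductor-like polarizable continuum model of acetonitrile in place of the gas phase raises the barrier, counted from the separated molecules, by 2.5 kcal/mol. With the other model of acetonitrile, at B3LYP-D3(BJ)/def2-SVP, in electronic energy, the SMD (solvation model based on density) continuum model of acetonitrile in place of the gas phase raises the barrier, counted from the separated molecules, by 1.9 kcal/mol.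

Where does the step lead? The path closes with a reaction energy that comes to -25.2 kcal/mol between the minima at the two ends of the path, in electronic energy at ωB97M-V/def2-TZVP//B3LYP-D3(BJ)/def2-SVP in the gas phase. I also have a reaction energy that comes to -23.9 kcal/mol between the minima at the two ends of the path, in electronic energy at B3LYP-D3(BJ)/def2-SVP in the gas phase. I note a reaction energy that comes to -30.2 kcal/mol between the separate, relaxed molecules of the two sides, in electronic energy at ωB97M-V/def2-TZVP//B3LYP-D3(BJ)/def2-SVP in the gas phase. The blind forecast of -18.0 kcal/mol for the reaction energy in electronic energy between the separate, relaxed molecules of the two sides at ωB97M-V/def2-TZVP//B3LYP-D3(BJ)/def2-SVP in the gas phase was 12.2 kcal/mol too high.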